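On seeing the two structures, the forecaster thought of a four-membered ring closing in one act, with the carbonyl group of the acid adding across the nitrogen-carbon double bond of the isocyanate. The reaction as drawn is `C[C:7](O)=[O:1].N[N:3]=[C:5]=O>>C[C@@:7]1(O)[O:1][C:5](=O)[N:3]1N`. Two new bonds are needed. C7-N3 forms between the former carbonyl carbon and the isocyanate nitrogen. O1-C5 forms between the carbonyl oxygen and the central carbon of the isocyanate. In the product, C7 bears a methyl group and a hydroxyl group, and N3 bears an amino group. For the naming that is used below, partner A is `C[C:7](=[O:1])O`, which bears O1 and C7, and partner B is `N[N:3]=[C:5]=O`, which bears N3 and C5.

The forecaster reasoned that the carbonyl oxygen would act as the nucleophilic end. It reasoned that the central isocyanate carbon would be strongly electrophilic, since two heteroatoms flank it. On that reasoning the oxygen-carbon contact was expected to be the tighter of the two at the saddle point, like a partly made single bond. The carbon-nitrogen contact was expected to remain the longer one, because the forecaster judged the isocyanate nitrogen only moderately nucleophilic. The forecaster held that the amino group would help this nitrogen somewhat, and that the hydroxyl group would steady the developing tetrahedral carbon. Neither group was expected to alter the picture.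

For the height of the climb, the forecaster argued that a carboxylic acid carbonyl should be a poor partner for a cycloaddition. It reasoned that a small ring in which two sigma bonds replace two pi bonds would come at a price. The forecaster thought that the lone pairs of the heteroatoms would open an in-plane route, and that this should keep the climb beneath that of a forbidden ring closure. As for the place of the saddle point along the path, the forecaster pictured it midway between the two ends.

The calculation locates one saddle point in which the reacting atoms form a ring of four, and the path has a single stage. Its geometry shows 2.23 Å for C7-N3 and 1.70 Å for O1-C5 at the transition state. The closed ring has C7-N3 at 1.48 Å at the product end of the path and O1-C5 at 1.38 Å. The saddle point carries a single imaginary frequency of 379i cm-1, and within that mode O1-C5 makes up 71% of the stretching of the two forming bonds in the imaginary mode.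

How far each bond has come is a matter of bond orders, and a convention is needed: by bond order is meant the Wiberg bond order in the IAO basis, by charge the IAO charge, at B3LYP-D3(BJ)/def2-SVP. According to the calculation, the bond order of O1-C5 at the transition state, 0.48, is larger than that of C7-N3, 0.18. Expressed as progress, C7-N3 has made 19% of its change in bond order at the transition state, while O1-C5 has made 49% of its change in bond order. The calculation also finds that on average the two forming bonds stand at 34% of their change in bond order. For the other two bonds of the ring the calculation gives C7-O1 with a bond order of 1.34 and N3-C5 with a bond order of 1.51. On the flow of charge between the molecules, partner A has given up 0.21 e of charge at the transition state.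

The question of the height remains, and it too needs a convention: barriers are counted from the separated molecules; unless something else is named they are given in electronic energy, in the gas phase, at ωB97M-V/def2-TZVP//B3LYP-D3(BJ)/def2-SVP. The calculation gives a barrier of 23.1 kcal/mol in electronic energy above the separated molecules at ωB97M-V/def2-TZVP//B3LYP-D3(BJ)/def2-SVP in the gas phase. A comparison of methods is available, for on this one geometry the barrier in electronic energy above the separated molecules in the gas phase comes to 21.9 kcal/mol at B3LYP-D3(BJ)/def2-SVP, 24.7 kcal/mol at M06-2X/def2-TZVP and 23.1 kcal/mol at ωB97M-V/def2-TZVP. The climb can be divided between the two molecules and their contact: the 6.5 kcal/mol of electronic energy to distort partner A, the 33.6 kcal/mol of electronic energy to distort partner B and the electronic interaction energy of -18.2 kcal/mol between them add up to the barrier of 21.9 kcal/mol in electronic energy above the separated molecules at B3LYP-D3(BJ)/def2-SVP in the gas phase.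

The guesses can now be taken one at a time. On the height, the blind forecast of 40.0 kcal/mol for the barrier in electronic energy above the separated molecules at ωB97M-V/def2-TZVP//B3LYP-D3(BJ)/def2-SVP in the gas phase came out 16.9 kcal/mol too high. On the carbon-nitrogen distance, the blind forecast of 2.00 Å for C7-N3 at the transition state came out 0.23 Å too short. On the oxygen-carbon distance, the forecast of 1.80 Å for O1-C5 came out 0.10 Å too long, which counts as a hit. On the place of the saddle point along the path, the blind forecast that the transition state would be central does not hold: the saddle point is early.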